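For `C[C@H:7]([C@H]1CN1)[OH:8]>>C[C:7]([C@H]1CN1)=[O:8].[H][H]`, which bonds have to change, and what correction and margin belong to the barrier of this step and of a further step of its class?

H7-H8 has to be made, and C7-H7 and O8-H8 have to be broken. A hydrogen-hydrogen bond forms, a carbon-hydrogen bond breaks, a hydrogen-oxygen bond breaks and a carbon-oxygen single bond becomes a double bond: this pattern the step shares with the other members of its class, steps that start from one molecule, all from two public data sets, all recomputed at one level. The sorting looks at the changing bonds and at which of them share an atom, at nothing beyond in the molecule; the members hold up to 9 non-hydrogen atoms.

The reactant `C[C@@H:7]([OH:8])[C@H]1CN1` is a secondary alcohol built on an aziridine. C7 is the carbinol carbon: it bears a methyl group, H7, the hydroxyl oxygen O8 and one carbon of the three-membered ring, and it is a stereocentre as drawn. O8 carries H8, so the two hydrogens that have to pair sit on neighbouring atoms, one on carbon and one on oxygen. The ring joined to C7 consists of two carbons and a nitrogen; the nitrogen carries a hydrogen, and the ring carbon bonded to C7 is a second stereocentre. All atoms are drawn neutral. In the organic product `C[C:7](=[O:8])[C@H]1CN1`, a ketone, C7-O8 rises to a double bond; C7 now bears the methyl group, the ring carbon and O8, and it is no longer a stereocentre, while O8 bears C7 alone. H7 and H8 end up in the second product, the dihydrogen molecule `[H][H]`. At the saddle point C7, H7, H8 and O8 form a ring of four atoms.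

The two barriers are taken from the minimum at the reactant end of the path; one level serves throughout, B3LYP-D3(BJ)/def2-SVP, for geometries and harmonic frequencies too; free energies are for an ideal gas at 1 atm, 298.15 K; in this class one molecule passes through the saddle point. Zero-point energy, thermal enthalpy and entropy all change on the way up; the first two changes, and minus the temperature times the third, make the electronic barrier a free energy of activation. This step's barrier goes from 84.4 kcal/mol in electronic energy to 78.6 kcal/mol in free energy: by -5.8 kcal/mol. In the 102 steps counted for this class the median correction is -5.9 kcal/mol, four in five from -6.9 kcal/mol to -5.4 kcal/mol; this step's correction lies inside that range. On a further step of the class take 5.9 kcal/mol off the electronic barrier and keep a margin of 1.0 kcal/mol: that held in at least four of five counted steps. For this step the median correction gives 78.5 kcal/mol, the computed barrier 78.6 kcal/mol: a gap of 0.1 kcal/mol, inside the margin.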